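`C#[CH:7].[NH2+]=[C-:6][N:8]=[O:5]`

Two bonds have to be made, C6-H7 and O5-C7, and one bond, C7-H7, has to be broken. The partners are ethyne, `C#[CH:7]`, and the nitroso compound `[NH2+]=[C-:6][N:8]=[O:5]`. In the second molecule C6 is drawn with a negative formal charge. It stands between a positively charged nitrogen and N8, and N8 is doubly bonded to O5. Ethyne gives up the hydrogen H7 from C7. That hydrogen goes to C6, and the oxygen O5 takes the place left open on C7. The triple bond of ethyne stays as drawn, so the product `C#[C:7][O:5]/[N:8]=[CH:6]/N` is an open chain. In it an ethynyl group hangs on O5, O5 is singly bonded to N8, and N8 is doubly bonded to C6, which bears the former H7 and the amino group. At the saddle point the reacting atoms H7, C7, O5, N8 and C6 form a ring of five atoms. The drawn structures show the O5-N8 bond, and the bond from C6 to the nitrogen that becomes the amino group, as double in the reactant and as single in the product.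

How high is the barrier of this step, and how does the number move when the level changes while the structures stay as they are? A convention comes in at this point: barriers are counted from the separated molecules; unless something else is named they are given in electronic energy, in the gas phase, at B3LYP-D3(BJ)/def2-SVP. The climb comes out as a barrier of 31.2 kcal/mol in electronic energy above the separated molecules at B3LYP-D3(BJ)/def2-SVP in the gas phase. What do single points on the same structures give, taken in the order of their names? The single points begin with a barrier of 33.9 kcal/mol in electronic energy above the separated molecules at B3LYP/def2-SVP//B3LYP-D3(BJ)/def2-SVP in the gas phase. Set against the starting value, going from B3LYP-D3(BJ)/def2-SVP to B3LYP/def2-SVP//B3LYP-D3(BJ)/def2-SVP, in electronic energy in the gas phase, raises the barrier, counted from the separated molecules, by 2.7 kcal/mol. What follows when the basis set changes as well? The step is then assigned a barrier of 41.1 kcal/mol in electronic energy above the separated molecules at M06-2X/def2-TZVP//B3LYP-D3(BJ)/def2-SVP in the gas phase. In the comparison, going from B3LYP-D3(BJ)/def2-SVP to M06-2X/def2-TZVP//B3LYP-D3(BJ)/def2-SVP, in electronic energy in the gas phase, raises the barrier, counted from the separated molecules, by 9.9 kcal/mol. The series of single points closes with a barrier of 38.9 kcal/mol in electronic energy above the separated molecules at ωB97M-V/def2-TZVP//B3LYP-D3(BJ)/def2-SVP in the gas phase. For this comparison, going from B3LYP-D3(BJ)/def2-SVP to ωB97M-V/def2-TZVP//B3LYP-D3(BJ)/def2-SVP, in electronic energy in the gas phase, raises the barrier, counted from the separated molecules, by 7.7 kcal/mol.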